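`O=[S:6]1(=O)[CH2:5][CH:3]=[CH:7][C@H:8]1c1cccc(Cl)c1`

C5-S6 and C8-S6 stand in the ring on the left: what has to be made and broken in `O=[S:6]1(=O)[CH2:5][CH:3]=[CH:7][C@H:8]1c1cccc(Cl)c1>>O=[S:6]=O.Clc1cccc(/[CH:8]=[CH:7]\[CH:3]=[CH2:5])c1`?

The step drawn here, read from left to right, is a cheletropic loss of sulfur dioxide from a 3-sulfolene to a diene.

What is the molecule on the left? It is a five-membered ring of S6, C5, C3, C7 and C8, a cyclic sulfone. S6 carries two oxo oxygens and is bonded to both C5 and C8, and the ring double bond is C3-C7.

What sits at the reacting atoms? C5 is a methylene carbon with two hydrogens. C8 carries one hydrogen and a chlorophenyl ring, with the chlorine meta to C8, and C8 is a stereocentre as drawn.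

Which bonds are gone? C5-S6 breaks and C8-S6 breaks. S6 then has no carbon partner: it is the sulfur of sulfur dioxide, the small molecule on the right.

What is new on the right? The other product is an open chain of four carbons, C5, C3, C7 and C8. C5-C3 rises to a double bond, C7-C8 rises to a double bond, and C3-C7 drops to a single bond. C5 is a methylene end, C8 bears the chlorophenyl ring, and the drawing has that ring and C3 cis across C7-C8.

Reaction energies are differences between the separate, relaxed molecules of the two sides; the two levels differ in how the energy is computed, not in the structures: the geometries are those of B3LYP-D3(BJ)/def2-SVP; all energies are electronic energies in the gas phase. At B3LYP-D3(BJ)/def2-SVP this step's reaction energy is 6.3 kcal/mol; at B3LYP-D3(BJ)/def2-TZVP it is 10.2 kcal/mol, a shift of +3.9 kcal/mol. For this class (493 counted steps), the same change of level shifts the reaction energy by +4.1 kcal/mol in the median, by +2.3 kcal/mol to +5.6 kcal/mol in eight of ten; this step is among those counted and lies inside that span. For a further step of this class, its reaction energy at B3LYP-D3(BJ)/def2-SVP plus 4.1 kcal/mol stands for the one at B3LYP-D3(BJ)/def2-TZVP, usually to within 1.8 kcal/mol, as far as that span reaches from the median; the margin tells how well the one level can stand in for the other in this class, not how accurate either is. Worked on this step, 6.3 kcal/mol plus 4.1 kcal/mol makes 10.4 kcal/mol; at B3LYP-D3(BJ)/def2-TZVP the calculation gives 10.2 kcal/mol, a gap of 0.2 kcal/mol, inside the margin.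

How often such an estimate holds was counted on some computed cases of the class; for further cases it may hold less often.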